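What could the forecaster see, and what stayed hidden from it? The drawing lay open: `C[N+:8](=[CH2:9])[CH2-:5].CC(=O)OCC[C:3]#[CH:6]>>CC(=O)OCC[C:3]1=[CH:6][CH2:9][N:8](C)[CH2:5]1`. Every energy and every distance of the calculation stayed out of its sight. The step drawn here, read from left to right, is a 1,3-dipolar cycloaddition of an azomethine ylide to an alkyne. Partner A is `[CH2:9]=[N+:8]([CH2-:5])C`, which bears C5, N8 and C9, and partner B is `[CH:6]#[C:3]CCOC(C)=O`, which bears C3 and C6.

Start with what the drawing itself settles. C9 and C5 are the two methylene ends on N8, and N8 also bears a methyl group. C6 is the terminal carbon of the triple bond, and C3 carries the chain that ends in the ester group. C9-C6 and C5-C3 are the two bonds that form, so a five-membered ring closes. C6-C3 drops to a double bond, and C9-N8 drops to a single bond.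

How high should the barrier be, judged from the drawing alone? The forecaster judged partner A a very reactive dipole because it would have no stabilizing group on either methylene end. It reasoned that the ester group would be too remote to conjugate with the triple bond. The forecaster concluded that the barrier would be low. What should the transition state look like? The forecaster argued that a low barrier and a strongly exothermic step would point to an early transition state with long forming bonds. It reasoned that partner A would be nearly symmetric, so any difference between the two bonds should come from partner B. The forecaster expected C9-C6 to be the shorter bond, since C6 should be the better accepting site, and C5 would have to approach the carbon with the side chain.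

What must be fixed before any energy can be quoted? The level is ωB97M-V/def2-TZVP//B3LYP-D3(BJ)/def2-SVP in the gas phase, the energies are given in electronic energy and a barrier is counted from the separated molecules, unless something else is named. Then, what is the energy balance of the whole step? The calculation arrives at a -88.0 kcal/mol reaction energy between the separate, relaxed molecules of the two sides, in electronic energy at ωB97M-V/def2-TZVP//B3LYP-D3(BJ)/def2-SVP in the gas phase.

Now the saddle point itself, and how much it costs to reach. One answer is a barrier that comes to 3.7 kcal/mol above the complex of the two partners, in electronic energy at ωB97M-V/def2-TZVP//B3LYP-D3(BJ)/def2-SVP in the gas phase. What about the other starting point? The computed figure there is a barrier that comes to -0.7 kcal/mol above the separated molecules, in electronic energy at ωB97M-V/def2-TZVP//B3LYP-D3(BJ)/def2-SVP in the gas phase. The blind forecast of 8.5 kcal/mol for the barrier in electronic energy above the separated molecules at ωB97M-V/def2-TZVP//B3LYP-D3(BJ)/def2-SVP in the gas phase lies 9.2 kcal/mol over the calculated value. The separated molecules first bind to a complex that lies 4.4 kcal/mol below them; the saddle point lies above that complex and below the separated molecules: hence the minus sign.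

How close have the reacting carbons come at that point? The optimised structure has a C9-C6 distance of 2.53 Å at the transition state. The forecast of 2.30 Å for C9-C6 is 0.23 Å shorter than the calculated value. At the carbon with the side chain the same structure has a C5-C3 distance of 2.59 Å. The forecast of 2.40 Å for C5-C3 is 0.19 Å shorter than the calculated value. C5-C3 at the transition state, 2.59 Å, is longer than C9-C6, 2.53 Å. For scale, the finished ring has a C9-C6 distance of 1.50 Å at the product end of the path and a C5-C3 distance of 1.51 Å.

Distances are one measure, and the next quantity to ask for is the bonding. Charges are IAO charges and bond orders are Wiberg bond orders in the IAO basis, at B3LYP-D3(BJ)/def2-SVP. The two new links carry a bond order of 0.19 for C9-C6 at the transition state and a bond order of 0.18 for C5-C3. The old triple bond stands at a bond order of 2.67 for C6-C3. Inside partner A the structure has a bond order of 1.36 for C9-N8 and a bond order of 1.36 for N8-C5.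

What of the charge on the methylene ends? At one end it runs from C9 with a charge of -0.38 e at the reactant end of the path to C9 with a charge of -0.31 e at the transition state. At the other end it runs from C5 with a charge of -0.40 e at the reactant end of the path to C5 with a charge of -0.33 e at the transition state.

How far has each new bond come along its own way? C9-C6 has made 17% of its change in bond order, and C5-C3 has made 16% of its change in bond order. On average the two forming bonds stand at 16% of their change in bond order. C9-C6 and C5-C3 are about equally far along at the transition state. Along the path C9-C6 and C5-C3 change together, and the path has a single stage. The blind forecast that the transition state would be early holds: this is an early transition state.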